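`N[C@H:4]1[C:5](=O)[CH2:3][CH2:9]1`

Which bonds have to be made and broken among C4-C5, C3-C9, C4-C9 and C3-C5 in `N[C@H:4]1[C:5](=O)[CH2:3][CH2:9]1>>N[CH:4]=[CH2:9].O=[C:5]=[CH2:3]`? A class here gathers steps in which the same bonds change; in this step two carbon-carbon bonds break and two carbon-carbon single bonds become double bonds; its fellow members are steps that start from one molecule, from two public data sets, recomputed here. The sorting looks at the changing bonds and at which of them share an atom, at nothing beyond in the molecule; the members hold up to 10 non-hydrogen atoms.

What is the starting molecule? `N[C@@H:4]1[CH2:9][CH2:3][C:5]1=O` is an aminocyclobutanone: a ring of four carbon atoms carrying a ketone and a primary amino group. C5 is the carbonyl carbon. C4 is bonded to C5 and bears the amino group and one hydrogen; it is the one stereocentre as drawn. C3 and C9 are methylene carbons, with C3 bonded to C5 and C9 bonded to C4.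

Where does the ring come apart? C4-C5 breaks between the carbonyl carbon and the carbon with the amino group. C3-C9 breaks between the two methylene carbons, on the opposite side of the ring. At the saddle point, the reacting atoms C3, C4, C5 and C9 form a ring of four atoms.

What is new in the products? C4-C9 rises to a double bond in `[CH2:9]=[CH:4]N`, aminoethene, where C4 bears the amino group and one hydrogen and C9 is a methylene end. C3-C5 rises to a double bond in `[CH2:3]=[C:5]=O`, ketene, where C5 bears the oxygen and C3 is a methylene end.

On geometries from B3LYP-D3(BJ)/def2-SVP throughout: electronic energies in the gas phase, with barriers from the minimum at the reactant end of the path.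

This step's barrier is 54.2 kcal/mol at M06-2X/def2-TZVP and 56.2 kcal/mol at ωB97M-V/def2-TZVP: it moves by +2.0 kcal/mol. Its class, 67 steps computed alike, has a median of +2.1 kcal/mol for that change, with eight of ten from -0.6 kcal/mol to +3.0 kcal/mol: this step lies inside that span. The class moves by +2.1 kcal/mol in the median, by less than its allowance; on a single step the median may help or not; what carries over to a next step computed alike is the barrier at M06-2X/def2-TZVP plus the class's median, with an allowance of 2.7 kcal/mol, as an estimate of the barrier at ωB97M-V/def2-TZVP: it held in eight of ten or more of these steps. If nothing is added, this step's barrier at M06-2X/def2-TZVP is 2.0 kcal/mol off the one at ωB97M-V/def2-TZVP; the sum with the median, 56.3 kcal/mol, is 0.1 kcal/mol off, within the allowance. This step is one of the 67 steps counted.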